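In `C/[N+:7]([CH2-:3])=[CH:9]\[C:1](C)=O.CO[C:2]#[CH:5]>>CO[C:2]1=[CH:5][CH2:3][N:7](C)[C@@H:9]1[C:1](C)=O`, an acetyl group sits on C9, and C9 is joined by a double bond to the positively charged N7. N7 also carries a methyl group and the negatively charged methylene carbon C3. On the other molecule a methoxy group sits on C2 of the triple bond, while C5 carries one hydrogen.

As drawn, from left to right, this step is a 1,3-dipolar cycloaddition of an azomethine ylide to an alkyne.

Partner A is `[CH2-:3]/[N+:7](C)=[CH:9]/[C:1](C)=O`, which bears C1, C3, N7 and C9, and partner B is `[CH:5]#[C:2]OC`, which bears C2 and C5. The product contains a five-membered ring. To reach it, two bonds form, C9-C2 and C3-C5, the triple bond C2-C5 becomes a double bond, and the double bond N7-C9 becomes a single bond.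

A blind forecast from the structures alone would start at these substituents. The forecaster reasoned that the acetyl group would pull electron density out of partner A and leave it the electron-poor partner. It reasoned that the methoxy group on C2 would push density onto C5 and make C5 the nucleophilic end. The forecaster expected the acetyl group to lower the empty orbital of partner A and expected the largest lobe of that orbital at C3. The forecaster concluded that the strongest orbital match would lie between C3 and C5. C3-C5 should therefore stand clearly ahead of C9-C2 at the transition state, with the C3-C5 distance the shorter of the two. The forecaster also reasoned that the loss of translational and rotational freedom in a bimolecular step would add an entropic cost to the electronic barrier, and it expected that cost to weigh on the free energy barrier from the separated molecules.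

The optimised saddle point has C9-C2 at 2.42 Å and C3-C5 at 2.44 Å at the transition state. The ring-closed structure has C9-C2 at 1.52 Å at the product end of the path and C3-C5 at 1.51 Å. The blind forecast of 2.45 Å for C9-C2 at the transition state is 0.03 Å longer than the calculated value and counts as a hit. For the second distance, the forecast of 2.15 Å for C3-C5 is 0.29 Å shorter than the calculated value.

How far has each bond come? By bond order is meant the Wiberg bond order in the IAO basis, by charge the IAO charge, at B3LYP-D3(BJ)/def2-SVP. On that measure the saddle point shows a bond order of 0.20 for C9-C2 at the transition state and a bond order of 0.22 for C3-C5. C9-C2 has covered 21% of the way to its product bond order, and C3-C5 has covered 22% of the way to its product bond order. The blind forecast that C3-C5 would be further along than C9-C2 at the transition state does not hold: at the transition state, C3-C5 and C9-C2 are about equally far along. The structure has a synchronicity of 0.98 at the transition state. Over the course of the reaction, along the path C3-C5 and C9-C2 change together, and the path has a single stage. The transition state is early: on average the two forming bonds stand at 21% of their change in bond order at the transition state.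

Which partner gives electrons at this point? Partner A has given up 0.12 e of charge at the transition state, and partner B has taken up 0.12 e of charge at the transition state. The forecast that partner A would act as the electron-poor partner does not hold: on this measure it is the donor.

The remaining questions concern energies. Unless something else is named, barriers are counted from the separated molecules and given in free energy (harmonic, 1 M), in the gas phase, at ωB97M-V/def2-TZVP//B3LYP-D3(BJ)/def2-SVP. Bending each partner into shape has its price: the electronic distortion energy of partner B at B3LYP-D3(BJ)/def2-SVP in the gas phase, 9.1 kcal/mol, is larger than that of partner A, 6.1 kcal/mol. Against this stands an electronic interaction energy of -14.4 kcal/mol between the two distorted partners at the transition state at B3LYP-D3(BJ)/def2-SVP in the gas phase.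

How high is the step? The climb comes out as a barrier of 14.5 kcal/mol in free energy (harmonic, 1 M) above the separated molecules at ωB97M-V/def2-TZVP//B3LYP-D3(BJ)/def2-SVP in the gas phase. The blind forecast of 20.0 kcal/mol for the barrier in free energy (harmonic, 1 M) above the separated molecules at ωB97M-V/def2-TZVP//B3LYP-D3(BJ)/def2-SVP in the gas phase lies 5.5 kcal/mol over the calculated value. The step ends with a -67.2 kcal/mol reaction energy in free energy (harmonic, 1 M) between the separate, relaxed molecules of the two sides at ωB97M-V/def2-TZVP//B3LYP-D3(BJ)/def2-SVP in the gas phase.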